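`Fc1ccc([C:6]#[N+:3][O-:4])cc1.C[C:2]#[C:8]Br`

The ring of atoms in which the bonds change is made up of C6, N3, O4, C8 and C2, and the step is drawn as `Fc1ccc([C:6]#[N+:3][O-:4])cc1.C[C:2]#[C:8]Br>>C[c:2]1[c:6](-c2ccc(F)cc2)[n:3][o:4][c:8]1Br`. As drawn, from left to right, this step is a 1,3-dipolar cycloaddition of a nitrile oxide to an alkyne. The left side holds two separate molecules. The nitrile oxide carries a para-fluorophenyl group on C6, and its reacting chain runs from C6 through N3 to O4, with C6-N3 drawn as a triple bond, a formal positive charge on N3 and a formal negative charge on O4. Its partner is bromopropyne, with C2-C8 drawn as a triple bond, a methyl group on C2 and a bromine atom on C8. The right side holds one molecule, an isoxazole, whose five-membered ring contains three carbons, one nitrogen and one oxygen and carries no formal charges. Two bonds form: C6-C2 joins the aryl-bearing carbon of the nitrile oxide to the methyl-bearing carbon of the alkyne, and O4-C8 joins the oxygen of the nitrile oxide to the bromine-bearing carbon. In the product, C6-N3 and C2-C8 are drawn as bonds of the ring, in place of the two triple bonds. A reaction energy here is the product side's energy less the reactant side's, taken between the separate, relaxed molecules of the two sides; throughout this class two molecules become one; the geometries, the harmonic frequencies and the energies all come from one level, B3LYP-D3(BJ)/def2-SVP in the gas phase; each species counts as an ideal gas at 1 atm, 298.15 K. A correction of +17.0 kcal/mol leads from this step's reaction energy of -80.3 kcal/mol in electronic energy to -63.3 kcal/mol in free energy. By itself the entropy term is +14.1 kcal/mol: of two molecules' translation and rotation only one molecule's is left in the product; zero-point energy and thermal enthalpy make up the other +2.9 kcal/mol of the correction. Taking every class together, over 22,021 computed steps in which two molecules become one, none larger than 28 non-hydrogen atoms, the middle one of the corrections is +18.1 kcal/mol; four in five stay between +16.1 kcal/mol and +19.7 kcal/mol; so a step of no known class is estimated by its electronic reaction energy plus 18.1 kcal/mol, with 2.0 kcal/mol as the margin. That margin comes from the classes counted, most of them cycloadditions, and does not hold for every class: many steps that join two molecules add only about 15 kcal/mol. Among 231 counted steps of this class the median correction is +18.6 kcal/mol; +17.1 kcal/mol to +20.4 kcal/mol holds four in five; this step's own correction lies under that range. The reaction energy in free energy of a further step of this class is estimated by its electronic reaction energy plus 18.6 kcal/mol, the margin being 1.8 kcal/mol (how far that range reaches from its median); what the margin covers is the correction's spread, not the error of a reaction energy. For this step the count of molecules alone leads to -62.2 kcal/mol, the calculation to -63.3 kcal/mol: a gap of 1.1 kcal/mol, inside the count's margin of 2.0 kcal/mol. The class's rule on this step: -80.3 kcal/mol plus 18.6 kcal/mol gives -61.7 kcal/mol, 1.6 kcal/mol from the computed -63.3 kcal/mol, inside the class's margin of 1.8 kcal/mol; of the two the rule by the count of molecules lands nearer; since the class's margin is the longer side of the class's range, a step beyond the end nearer the median can still lie inside that margin.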